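`COC(=O)[C:1](S(C)(=O)=O)=[N+:9]=[N-:5].c1coc([C:6]#[CH:7])c1`

The diazo carbon C1 of `COC(=O)[C:1](S(C)(=O)=O)=[N+:9]=[N-:5]` bears a methyl ester group and a methylsulfonyl group, and it is bonded to N9, with N5 at the end of the nitrogen chain. As drawn, N9 carries a formal positive charge and N5 a formal negative charge. The second reactant, `c1coc([C:6]#[CH:7])c1`, is a terminal alkyne: C6 is bonded to a furan ring through the ring carbon next to the ring oxygen, and C7 bears a hydrogen atom. The product side shows one molecule, `COC(=O)[C@@:1]1(S(C)(=O)=O)[N:9]=[N:5][CH:7]=[C:6]1c1ccco1`. The step drawn here, read from left to right, is a 1,3-dipolar cycloaddition of a diazo compound to an alkyne.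

Two bonds form: C1-C6 joins the diazo carbon to the alkyne carbon that bears the furan ring, and N5-C7 joins the end nitrogen to the alkyne carbon that bears hydrogen. A ring of five atoms closes, in the order C1, N9, N5, C7, C6. The drawing shows no bond broken outright. C1-N9, double in the diazo compound, drops to a single bond, and C6-C7, triple in the alkyne, is a double bond in the product. The formal charges on N9 and N5 are absent from the product, which is drawn as a neutral molecule with no charged atom. C1 has four single bonds on the product side, to the ester carbon, the sulfur atom of the sulfonyl group, N9 and C6, and the product is drawn with one defined configuration at this centre.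

One set of geometries, optimised at B3LYP-D3(BJ)/def2-SVP, serves both levels; the energies are electronic, in the gas phase; a reaction energy is the difference between the separate, relaxed molecules of the two sides. From M06-2X/def2-TZVP to ωB97M-V/def2-TZVP this step's reaction energy goes from -45.8 kcal/mol to -50.9 kcal/mol; the shift is -5.1 kcal/mol. For this class (479 counted steps), the median shift is -5.3 kcal/mol and eight of ten fall between -6.2 kcal/mol and -4.4 kcal/mol; among those counted, this step lies inside that span. Given a further step of the class, take 5.3 kcal/mol off its reaction energy at M06-2X/def2-TZVP to estimate the one at ωB97M-V/def2-TZVP, allowing 0.9 kcal/mol, that span's farthest reach from its median; the margin tells how well the one level can stand in for the other in this class, not how accurate either is. For this step the rule yields -45.8 kcal/mol less 5.3 kcal/mol, that is -51.1 kcal/mol; the value computed at ωB97M-V/def2-TZVP is -50.9 kcal/mol, 0.2 kcal/mol away, inside the margin.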